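Look at the two structures with me, and begin where the forecaster began. On seeing `CC1(C)[CH2:6][N@@H+:5]1/[N:8]=[C:1](\[O-])O` beside `CC(C)([CH3:6])/[N:5]=[N:8]/[C:1](=O)O`, the forecaster thought of a ring opening joined to the migration of a hydrogen. What can you read off the drawing yourself? The reactant holds a three-membered ring that contains N5 and C6. N5 bears a formal positive charge and the hydrogen H5, and an oxygen on C1 bears the formal negative charge. In the product the ring is gone, and no formal charges are drawn. Three bonds must do the work: C6-H5 forms, N5-H5 breaks, and C6-N5 breaks. In the drawing N5-N8 rises to a double bond, as does the bond from C1 to the negatively charged oxygen, while C1-N8 drops to a single bond.

How did the reasoning go from there? The forecaster pictured C6, N5 and H5 as a tight triangle across which the hydrogen would have to pass. It reasoned that a hydrogen shift so constrained should be costly. The forecaster argued that the opening of the small ring and the collapse of the separated charges should reduce that cost. On the geometry, the forecaster expected the carbon-nitrogen bond of the ring to be stretched beyond a normal single bond yet still uncut. The new bond from carbon to hydrogen should still be long, with the hydrogen expected to be shared between its two partners. The forecaster judged that both changes would stand at about their midpoint, so it expected a central transition state.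

Now to the calculation, geometry first. Where does the ring bond start? The optimised reactant has C6-N5 measuring 1.47 Å at the reactant end of the path. The saddle point shows C6-N5 measuring 2.08 Å at the transition state. The forecast of 1.80 Å for C6-N5 is 0.28 Å shorter than the calculated value.

And the hydrogen? It sets out with N5-H5 measuring 1.05 Å at the reactant end of the path. At the top of the path you find N5-H5 measuring 1.21 Å at the transition state and C6-H5 measuring 1.56 Å. For the new bond to carbon, the forecast of 1.45 Å for C6-H5 is 0.11 Å shorter than the calculated value and counts as a hit.

What moves when the structure crosses the top? The saddle point has a single imaginary frequency of 1348i cm-1. Within that motion, of the stretching of the three forming and breaking bonds in the imaginary mode, C6-H5 makes up 67%, and of the stretching of the three forming and breaking bonds in the imaginary mode, C6-N5 makes up 0%.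

How far has each bond come? A word on the bookkeeping: the charges are IAO charges and the bond orders are of Wiberg's kind, in the IAO basis, at B3LYP-D3(BJ)/def2-SVP. By that count, C6-N5 has covered 65% of the way to its product bond order at the transition state, and C6-H5 has covered 31% of the way to its product bond order. For the third bond, N5-H5 has covered 26% of the way to its product bond order. The forecaster had put both changes at about their midpoint, but the ring opening is past it and the hydrogen shift falls short of it. As for the sequence, along the path C6-N5 changes before C6-H5, and along the path N5-H5 lags behind C6-N5. About the form of the path, the path runs in two stages through a single transition state, with no minimum between them. On average the three forming and breaking bonds stand at 40% of their change in bond order at the transition state. On the question of where the saddle point lies, the blind forecast that the transition state would be central holds: the transition state is central.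

That leaves the energies, and you need the convention for them: the level is ωB97M-V/def2-TZVP//B3LYP-D3(BJ)/def2-SVP in the gas phase and the energies are given in electronic energy, unless something else is named; a barrier is counted from the minimum at the reactant end of the path. What separates the two ends? The computed path has a reaction energy of -19.7 kcal/mol in electronic energy between the minima at the two ends of the path at ωB97M-V/def2-TZVP//B3LYP-D3(BJ)/def2-SVP in the gas phase. How high is the climb? The calculation finds a barrier in electronic energy above the minimum at the reactant end of the path at ωB97M-V/def2-TZVP//B3LYP-D3(BJ)/def2-SVP in the gas phase that comes to 37.3 kcal/mol. The blind forecast of 28.0 kcal/mol for the barrier in electronic energy above the minimum at the reactant end of the path at ωB97M-V/def2-TZVP//B3LYP-D3(BJ)/def2-SVP in the gas phase lies 9.3 kcal/mol under the calculated value.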